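Notes on one step, structures before numbers: `c12[n:5]cc(C(N[C@H]3CCNC3=O)=O)cc2cnc(C2CC2)c1.N(C)C([CH2:2][Cl:4])=O>>O=C([CH2:2][n+:5]1c2c(cnc(c2)C2CC2)cc(c1)C(N[C@H]1CCNC1=O)=O)NC.[Cl-:4]`. C2 is a methylene carbon, and it carries Cl4 on one side and the carbonyl carbon of the methylamide group on the other. N5 is a ring nitrogen with no hydrogen on it. Its two ring neighbours are a ring-fusion carbon and a ring carbon bearing hydrogen. Next along from that second neighbour is the ring carbon that carries the carboxamide, whose nitrogen is joined to a five-membered lactam ring. Both rings of the fused heteroarene are six-membered. The other ring nitrogen sits beside the carbon with the cyclopropyl group, and none of its bonds is among those that change. Comparing the two sides, N5-C2 forms and C2-Cl4 breaks. Both reactants are drawn neutral, while the product side has a formal positive charge on N5 and a separate chloride ion.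

As drawn, the step is a halide displacement at carbon by the ring nitrogen of a pyridine-type heteroarene.

Things to pin down: how long are N5-C2 and C2-Cl4 at the transition state, what are their bond orders there, which partner gives up electrons, and what is the barrier?

The two distances come out as N5-C2 at 1.93 Å and C2-Cl4 at 2.37 Å at the saddle point. For scale, the computation yields C2-Cl4 at 1.79 Å at the path's start, and an N5-C2 distance of 1.47 Å at the product end of the path.

Next, bonding and charge, where Wiberg bond orders and charges were computed with GFN2-xTB. The forming and breaking bonds carry a bond order of 0.42 for N5-C2 at the saddle and a bond order of 0.44 for C2-Cl4. Which way does charge go between the two partners? The substrate has given up charge at the saddle point, and the chloroacetamide has taken up charge at the transition state.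

That leaves the height of the barrier.

A neural network potential named OrbMol v2 gave both energies and geometries. Here gas-phase free energy (1 atm, 298 K, low modes treated after Grimme) is meant, measured from the complex of the two partners, if nothing else is said. For this step the calculation shows a 38.5 kcal/mol barrier. One initial conformer stands behind the barrier. The potential was trained to match ωB97M-V in def2-TZVPD.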